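In the drawing `O=[N+]([O-])c1ccc(/[C:5]([CH:9]=[CH2:3])=[CH:8]/[CH:4]=[C:1]=O)cc1>>O=[N+]([O-])c1ccc([C:5]2=[CH:9][CH2:3][C:1](=O)[CH:4]=[CH:8]2)cc1`, a para-nitrophenyl group sits on C5, an oxygen sits on C1, two hydrogens sit on C3, and C4, C8 and C9 each carry one hydrogen.

As drawn, from left to right, this step is a six-electron ring closure of a dienylketene to a cyclohexa-2,4-dienone.

On the left stands an open chain of six carbons, running C1, C4, C8, C5, C9, C3. C1 is the central carbon of the ketene unit, double-bonded to oxygen and to C4. A single bond joins C4 to C8, and C8 is double-bonded to C5. Another single bond joins C5 to C9, and a double bond from C9 to the methylene carbon C3 ends the chain. Across C8-C5 the drawing places C4 and C9 cis, with the aryl ring trans to C4.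

On the right stands a cyclic ketone. Its carbon ring is six-membered.

The new bond is C1-C3, which closes the ring between the ketene carbon and the methylene carbon. No bond between two atoms is lost outright; the changes elsewhere are changes of drawn bond order. C1-C4 drops to a single bond, C8-C5 drops to a single bond, and C9-C3 drops to a single bond. C4-C8 rises to a double bond, and C5-C9 rises to a double bond. In the product, C1 is a ketone carbon bonded to C3 and C4, C3 is a ring methylene, and the aryl-bearing C5 is double-bonded to C9.

By reaction energy is meant the difference between the minima at the two ends of the path; all energies are electronic energies in the gas phase; the geometries come from B3LYP-D3(BJ)/def2-SVP and stay the same at both levels.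

From B3LYP-D3(BJ)/def2-SVP to B3LYP-D3(BJ)/def2-TZVP this step's reaction energy goes from -27.2 kcal/mol to -24.9 kcal/mol: a shift of +2.3 kcal/mol.

Over 67 counted steps of this class, the median shift is +2.7 kcal/mol, with eight of ten between +2.2 kcal/mol and +3.1 kcal/mol; this step, one of those counted, lies inside that span.

With a further step of this class in hand, its reaction energy at B3LYP-D3(BJ)/def2-SVP plus 2.7 kcal/mol stands for the one at B3LYP-D3(BJ)/def2-TZVP, give or take 0.5 kcal/mol, that span's farthest reach from its median; it is the shift's spread that the margin measures: how near either level comes to the true value is another matter.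

Worked on this step, -27.2 kcal/mol plus 2.7 kcal/mol makes -24.5 kcal/mol, against -24.9 kcal/mol at B3LYP-D3(BJ)/def2-TZVP; the difference, 0.4 kcal/mol, is inside the margin.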